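Which bonds have to be made and which have to go in `C=CC[C@@H]1C[C@H:7]2[CH:5]=[N:2][C@@H:8]1[N:3]=[N:6]2>>C=CC[C@@H]1C[CH:7]=[CH:5][N:2]=[CH:8]1.[N:6]#[N:3]`? C7-N6 and N3-C8 break, and N3 and N6 leave together as dinitrogen. Between atoms that start apart, nothing forms. The remaining changes lie in bonds that already exist: C7-C5 rises to a double bond, C8-N2 rises to a double bond, N2-C5 drops to a single bond, and N6-N3 rises to a triple bond.

What does the starting material look like? It is a bridged bicycle with C7 and C8 as bridgeheads. One bridge runs through C5 and N2, a second through N3 and N6, and the third through a methylene carbon and the carbon that bears the allyl group. The organic product is a six-membered ring of C7, C5, N2, C8 and those two bridge carbons. The step drawn here, read from left to right, is a retro-Diels-Alder loss of dinitrogen from the bridged adduct of an azine and an alkene or allene.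

The drawing carries no energy, and a barrier means little until its level is named. The saddle point and the minima on both sides were optimised at B3LYP-D3(BJ)/def2-SVP, and every other level here is a single point on those geometries. Two things have to be known: how far the barrier differs from level to level, and how high it is at each. For the energies ahead, unless the sentence names something else, read every energy as electronic energy at B3LYP-D3(BJ)/def2-SVP in the gas phase and every barrier as measured from the reactant at its lowest located minimum.

What does the dispersion term do to this barrier? At B3LYP-D3(BJ)/def2-SVP, in electronic energy, the D3(BJ) dispersion term moves the barrier, counted from the reactant at its lowest located minimum, by 0.1 kcal/mol: the two values count as about the same. And what does a change of basis set do? From B3LYP-D3(BJ)/def2-SVP to B3LYP-D3(BJ)/6-31G(d)//B3LYP-D3(BJ)/def2-SVP the barrier, counted from the reactant at its lowest located minimum, moves by 0.1 kcal/mol: the two values count as about the same; both barriers are in electronic energy in the gas phase.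

Those are differences, and a sceptic still asks for the values themselves. In the calculation, keeping the structures of the saddle point and of the minima on both sides as B3LYP-D3(BJ)/def2-SVP gave them, the barrier in electronic energy above the reactant at its lowest located minimum in the gas phase is 7.8 kcal/mol at B3LYP-D3(BJ)/def2-SVP, 7.7 kcal/mol at B3LYP/def2-SVP and 7.7 kcal/mol at B3LYP-D3(BJ)/6-31G(d).

One question remains: what separates the two sides of the step once the molecules stand apart and relaxed? The optimised structures give a -29.8 kcal/mol reaction energy at B3LYP-D3(BJ)/def2-SVP in the gas phase, in electronic energy, between the separate, relaxed molecules of the two sides. Next comes a -35.0 kcal/mol reaction energy at B3LYP/def2-SVP//B3LYP-D3(BJ)/def2-SVP in the gas phase, in electronic energy, between the separate, relaxed molecules of the two sides. The third entry is a -27.6 kcal/mol reaction energy at B3LYP-D3(BJ)/6-31G(d)//B3LYP-D3(BJ)/def2-SVP in the gas phase, in electronic energy, between the separate, relaxed molecules of the two sides.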